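Let us start with what is drawn on the board, `CS[C:4](=[S:2])[O:1][CH2:7][CH2:3]C#N>>CS[C:4]([SH:2])=[O:1].N#C[CH:3]=[CH2:7]`. C3 bears a cyano group and the hydrogen H3, and its neighbour C7 is a methylene bound to O1. O1 hangs on C4, which also holds the thiocarbonyl sulfur S2 and a methylthio group. Counting round H3, C3, C7, O1, C4 and S2 we get a ring of six atoms. Within it H3-S2 forms, H3-C3 breaks and C7-O1 breaks. C3-C7 rises to a double bond, O1-C4 rises to a double bond, and C4-S2 drops to a single bond. Out come `CSC(=O)S` and `C=CC#N`.

What would we expect with no machine at hand? A forecaster who saw only the structures reasoned that the cyano group should make H3 acidic and should spread out any negative charge building on C3, so the barrier should sit below that of a plain xanthate. It also thought that the soft sulfur and the conjugated alkene being made should help. On the energy balance, it expected the strong new carbonyl to outweigh what is given up, so the step should release energy.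

Now we need a convention: what follows is electronic energy at ωB97M-V/def2-TZVP on geometries from B3LYP-D3(BJ)/def2-SVP in the gas phase wherever nothing else is named, with each barrier counted from the reactant at its lowest located minimum. For the climb, the forecast of 29.0 kcal/mol for the barrier came out 15.8 kcal/mol too low. For the balance of the two sides, the blind forecast of -10.0 kcal/mol for the reaction energy between the separate, relaxed molecules of the two sides at ωB97M-V/def2-TZVP came out 22.2 kcal/mol too low.

Which number do we mean by the barrier, though? Vibrations hold energy even at rest, and going from electronic energy to electronic energy with zero-point energy lowers the barrier by 5.2 kcal/mol. Adding the thermal content of the motions, going from electronic energy to enthalpy lowers the barrier by 5.1 kcal/mol. Bringing in entropy with every vibration treated as a harmonic oscillator, going from electronic energy to free energy (harmonic, 1 atm) lowers the barrier by 5.4 kcal/mol. There is another way to handle soft vibrations: the entropy of each vibration becomes a blend of a harmonic oscillator's and a free rotor's, and the softer the vibration, the more of the rotor goes into it. This treatment gives a barrier of 39.4 kcal/mol in free energy (low modes after Grimme, 1 atm) above the reactant at its lowest located minimum at ωB97M-V/def2-TZVP//B3LYP-D3(BJ)/def2-SVP in the gas phase. With the one molar standard state we have a barrier of 39.4 kcal/mol in free energy (low modes after Grimme, 1 M) above the reactant at its lowest located minimum at ωB97M-V/def2-TZVP//B3LYP-D3(BJ)/def2-SVP in the gas phase.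

There is one reactant molecule here, and counting from the end of the path we find a barrier of 44.8 kcal/mol in electronic energy above the minimum at the reactant end of the path at ωB97M-V/def2-TZVP//B3LYP-D3(BJ)/def2-SVP in the gas phase.

Next, the level of theory on one fixed geometry: the same saddle point gives a barrier in electronic energy above the reactant at its lowest located minimum of 39.3 kcal/mol at B3LYP-D3(BJ)/def2-SVP, 38.0 kcal/mol at B3LYP-D3(BJ)/def2-TZVP, 41.1 kcal/mol at PBE0-D3(BJ)/def2-SVP, 46.0 kcal/mol at ωB97M-V/def2-SVP and 44.8 kcal/mol at ωB97M-V/def2-TZVP. Finally the medium: going from the gas phase to a conductor-like polarizable continuum model of toluene at B3LYP-D3(BJ)/def2-SVP moves the barrier by 0.5 kcal/mol, which counts as about the same.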